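Next to the reacting atoms of this step stand a ring carbonyl group, a ring methylene and an exocyclic alkene carbon: `COC(OC)/C(C)=[C:4]1/[CH2:2][C:1](=O)[O:8]1>>COC(OC)C(C)=[C:4]=[CH2:2].O=[C:1]=[O:8]`. As drawn, from left to right, this step is a loss of carbon dioxide from a 4-alkylidene beta-lactone to an allene.

The reactant is one neutral molecule built on a four-membered ring of three carbons and one oxygen. In that ring, C1 is the carbonyl carbon, C2 is the methylene carbon between C1 and C4, and O8 is the ring oxygen between C1 and C4. Outside the ring, C4 carries a double bond to a carbon that bears a methyl group and a dimethoxymethyl group. The product side holds two neutral molecules, an allene and carbon dioxide. Two ring bonds break, C2-C1 and O8-C4, and they are opposite edges of the ring. The remaining two ring bonds each become double bonds: C2-C4 rises to a double bond, and C1-O8 rises to a double bond. In the allene, C4 is the central carbon of the two adjacent double bonds and C2 is the terminal methylene carbon. In carbon dioxide, C1 is the central carbon, flanked by O8 and the oxygen of the ring carbonyl group.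

Energies, geometries and harmonic frequencies alike come from B3LYP-D3(BJ)/def2-SVP, gas phase; the class is one in which one molecule becomes two; a reaction energy here is the product side's energy less the reactant side's, taken between the separate, relaxed molecules of the two sides; 298.15 K, every species an ideal gas at 1 atm. For this step the calculation gives a reaction energy of 1.4 kcal/mol in electronic energy and of -12.6 kcal/mol in free energy: its correction is -14.0 kcal/mol. By itself the entropy term is -11.9 kcal/mol: each of the two products has translation and rotation of its own, where the one reactant had a single share; the remaining -2.1 kcal/mol of the correction comes from zero-point energy and thermal enthalpy. For the 8,144 computed steps of whatever class in which one molecule becomes two, the largest with 24 non-hydrogen atoms, the median correction is -15.1 kcal/mol, four in five from -17.1 kcal/mol to -13.3 kcal/mol; where no class is known, take 15.1 kcal/mol off the electronic reaction energy and keep a margin of 2.0 kcal/mol. The margin is too narrow for some kinds of splitting, though, which take off about 18 kcal/mol. Among 60 counted steps of this class the median correction is -14.1 kcal/mol; -14.3 kcal/mol to -13.6 kcal/mol holds four in five; this step's own correction lies inside that range. The finer rule puts the reaction energy in free energy of a further step of the class at its electronic reaction energy less 14.1 kcal/mol, margin 0.5 kcal/mol, as far as that range reaches from the median; such a margin covers the correction alone and says nothing of how accurate either reaction energy is. For this step the coarser estimate is -13.7 kcal/mol, the computed value -12.6 kcal/mol: 1.1 kcal/mol away, inside the coarser rule's margin of 2.0 kcal/mol. The class's rule on this step: 1.4 kcal/mol less 14.1 kcal/mol gives -12.7 kcal/mol, 0.1 kcal/mol from the computed -12.6 kcal/mol, inside the class's margin of 0.5 kcal/mol; here the class's rule comes nearer.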